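The bonds to make and break in `C/[N:4]=[C:7](\CC#N)[O:5][c:2]1ccccc1>>C[N:4]([C:7](CC#N)=[O:5])[c:2]1ccccc1`: C2-N4 has to form and C2-O5 has to break. The step drawn here, read from left to right, is a Chapman rearrangement.

Start with the reactant. C7 is its centre and carries three things: N4 through a double bond, O5 through a single bond, and a cyanomethyl arm, which is a methylene carbon bearing the cyano group. N4 has two neighbours, C7 and the carbon of one methyl group. O5 links C7 to C2, and C2 is a carbon of an unsubstituted phenyl ring, so the molecule is an aryl imidate. The two ring carbons next to C2 carry hydrogen and nothing else.

There is one molecule on each side of the arrow, with the same atoms, nothing added, nothing lost and no second partner. C2 is the one atom that trades a neighbour: it gives up O5 and takes N4. The ring keeps all six of its carbons. The methyl group on N4 and the cyanomethyl arm on C7 stay as they are on both sides. Two further bonds keep their atoms and change order as drawn: O5-C7 rises to a double bond, and C7-N4 drops to a single bond.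

New in the product is an amide: O5 is now the carbonyl oxygen on C7 and bonded to C7 alone, and N4 is a tertiary amide nitrogen with three carbon neighbours, C7, C2 and the methyl carbon.

Both barriers are electronic energies in the gas phase, counted from the reactant at its lowest located minimum, on geometries from B3LYP-D3(BJ)/def2-SVP. Between M06-2X/def2-TZVP and ωB97M-V/def2-TZVP this step's barrier moves by -3.1 kcal/mol: from 47.0 kcal/mol to 43.9 kcal/mol. The class's own record, 117 steps computed alike: a median move of -3.1 kcal/mol, eight of ten from -3.9 kcal/mol to -2.7 kcal/mol: this step lies inside that span. A next step of this class computed alike: its barrier at M06-2X/def2-TZVP plus the class's median, give or take 0.8 kcal/mol, is what to expect at ωB97M-V/def2-TZVP: it held in eight of ten or more of these steps. On this step itself 47.0 kcal/mol with the median added gives 43.9 kcal/mol, 0.0 kcal/mol from the 43.9 kcal/mol at ωB97M-V/def2-TZVP: within that allowance; without the median added the miss is 3.1 kcal/mol; this step is one of the 117 steps counted.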